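What can be read off the drawn reactant `C[O:2][C:1](C)(N)[C:8](C)=[C:3]=N` without any number? C1 is a saturated carbon that carries four things: the methoxy oxygen O2, a methyl group, an amino group and C8. C8 bears a methyl group of its own and is drawn with a double bond to C3, and C3 is drawn with a second double bond to a terminal nitrogen that bears one hydrogen. In the product `[H]/N=[C:3]([O:2]C)/[C:8](C)=[C:1](/C)N` the methoxy group sits on C3, which keeps its double bond to nitrogen, and the amino and methyl groups remain on C1.

Which bonds must change between the two drawings? C1-O2 breaks. C3-O2 forms. C8-C1 rises to a double bond, and C3-C8 drops to a single bond. The atoms C1, C8, C3 and O2 make up a ring of four atoms at the saddle point, so the oxygen has to be within reach of both carbons in a single picture.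

What would one say about that picture from the structures alone? The forecaster reasoned that the amino group on C1 would push electron density toward C1 as the carbon-oxygen bond lengthens. It reasoned that C3 would take up the oxygen readily, with negative charge expected to gather on the nitrogen. From the amino push the forecaster concluded that loss of the oxygen should be the easier part of the shift, so the breaking bond was expected to be further from its reactant value than the forming bond from its product value. The forecaster expected the forming contact to be the shorter of the two, and it thought the ring would be tight because of the double bond between C8 and C3. With a polarised saddle point and a conjugated product in mind, the forecaster expected a barrier of middling height.

The distances are the thing to know next, and the calculation gives a plain comparison: C1-O2 at the transition state, 2.00 Å, is longer than C3-O2, 1.69 Å. On the breaking bond: the blind forecast of 2.05 Å for C1-O2 at the transition state was 0.05 Å too long, which counts as a hit. On the forming bond: the forecast of 1.90 Å for C3-O2 was 0.21 Å too long.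

A length alone says nothing about the share of a change, and for that a definition is needed: by bond order is meant the Wiberg bond order in the IAO basis, by charge the IAO charge, at B3LYP-D3(BJ)/def2-SVP on the data set's geometries. On that scale the calculation gives a bond order of 0.34 for C1-O2 at the transition state and a bond order of 0.55 for C3-O2. As shares of each bond's change: C1-O2 has made 64% of its change in bond order, and C3-O2 has made 52% of its change in bond order. On the two compared: the blind forecast that C1-O2 would be further along than C3-O2 at the transition state has the numbers leaning in its favour: they put C1-O2 ahead, though not by enough on every measure for a firm call. What of the carbon skeleton of the ring? The calculation gives a bond order of 1.02 for C8-C1 at the transition state and a bond order of 1.48 for C3-C8. Is the saddle point polarised? The calculation finds C1 with a charge of 0.33 e, O2 with a charge of -0.43 e and C3 with a charge of 0.28 e. On which side the saddle point looks like: the two forming and breaking bonds have made 58% of their change in bond order on average, and the transition state is central.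

Only now does the height matter, and an energy means nothing until its convention is fixed: barriers are counted from the reactant as the data set optimised it on its own; unless something else is named they are given in electronic energy, in the gas phase, at B3LYP-D3/TZVP. The saddle point and the energies, at B3LYP-D3/TZVP, come from the RGD1 data set, which assigned the saddle point to this reaction with a trained classifier and reports no path followed from it at a DFT level; ours, on the data set's geometries, are the bond orders and charges, at B3LYP-D3(BJ)/def2-SVP. The data set lists this step in the opposite direction: the side told here as the reactant is the one that it lists as the product, and the barrier told here is counted from the data set's own energies of the saddle point and of that side.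

How high is the climb? The calculation gives a barrier of 33.5 kcal/mol in electronic energy at B3LYP-D3/TZVP in the gas phase (above the reactant as the data set optimised it on its own). On the barrier: the blind forecast of 28.0 kcal/mol for the barrier in electronic energy at B3LYP-D3/TZVP in the gas phase (above the reactant as the data set optimised it on its own) was 5.5 kcal/mol too low. How do the two sides compare? The calculation gives a reaction energy in electronic energy at B3LYP-D3/TZVP in the gas phase (between the molecules of the two sides, each as the data set optimised it on its own) that comes to -24.2 kcal/mol. What does the way back cost? For that direction the calculation gives a 57.8 kcal/mol reverse barrier in electronic energy at B3LYP-D3/TZVP in the gas phase (above the product as the data set optimised it on its own).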